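A: Here is the step, drawn with its labels: `C=C(C(=O)OC)/[CH:3]=[CH:2]\[CH:5]=[CH:9]/[CH2:6]C>>C=C(C(=O)OC)[CH2:3]/[CH:2]=[CH:5]\[CH:9]=[CH:6]\C`. The forecaster pictured H6 on C6 passing across to C3 through a cycle.

B: The step drawn here, read from left to right, is a [1,5]-sigmatropic hydrogen shift. What does the drawing itself say about the chain?

A: C3 and C2 share a double bond, and so do C5 and C9. C6 bears H6 and a methyl group, and C3 is attached to the carbon that carries the ester group. In the drawing H6-C6 breaks and H6-C3 forms. C5-C2 rises to a double bond and C6-C9 rises to a double bond. C2-C3 drops to a single bond and C9-C5 drops to a single bond. C3 becomes a methylene carbon.

B: What did the forecaster make of the geometry?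

A: The forecaster reasoned that the two cis double bonds would bring C6 and C3 close enough for the transfer. It expected the hydrogen to lie nearly midway between those two carbons at the transition state.

B: Which of the two bonds to H6 should be the shorter there?

A: The forecaster expected the breaking bond to be marginally shorter than the forming one. It argued that the conjugation of the ester unit with the diene would be sacrificed in the product, where the saturated C3 would isolate that unit. It reasoned that the step would be roughly thermoneutral, perhaps slightly uphill. The forecaster concluded that the transition state should be central, shifted toward neither side.

B: And the height of the climb?

A: The forecaster argued that a strong carbon-hydrogen bond would have to be largely broken within the cycle. It reasoned that the terminal carbons would also pay for going from planar to pyramidal, but was mistaken about C6, which starts tetrahedral and becomes planar. It expected the methyl on C6 and the delocalisation allowed by the ester to bring the barrier a little below the parent case.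

B: Time for the calculation. What is the climb for this step?

A: Energies are given in electronic energy at ωB97M-V/def2-TZVP//B3LYP-D3(BJ)/def2-SVP in the gas phase, unless something else is named, and a barrier is counted from the reactant at its lowest located minimum. For this step the calculation gives a barrier of 38.4 kcal/mol in electronic energy above the reactant at its lowest located minimum at ωB97M-V/def2-TZVP//B3LYP-D3(BJ)/def2-SVP in the gas phase. The blind forecast of 33.0 kcal/mol for the barrier in electronic energy above the reactant at its lowest located minimum at ωB97M-V/def2-TZVP//B3LYP-D3(BJ)/def2-SVP in the gas phase was 5.4 kcal/mol too low.

B: And between the two ends of the step?

A: There the calculation has a reaction energy of -1.9 kcal/mol in electronic energy between the separate, relaxed molecules of the two sides at ωB97M-V/def2-TZVP//B3LYP-D3(BJ)/def2-SVP in the gas phase.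

B: Now the geometry. Take the bond that forms, H6-C3.

A: The path closes on an H6-C3 distance of 1.10 Å at the product end of the path. The optimised structure has an H6-C3 distance of 1.48 Å at the transition state. The forecast of 1.42 Å for H6-C3 was 0.06 Å too short, which counts as a hit.

B: And the bond that breaks, H6-C6?

A: The path opens with an H6-C6 distance of 1.10 Å at the reactant end of the path. Next comes an H6-C6 distance of 1.42 Å at the transition state. The forecast of 1.40 Å for H6-C6 was 0.02 Å too short, which counts as a hit.

B: Side by side, the two distances?

A: H6-C3 at the transition state, 1.48 Å, is longer than H6-C6, 1.42 Å.

B: What about the bond orders at that point?

A: Bond orders are Wiberg bond orders in the IAO basis and charges are IAO charges, at B3LYP-D3(BJ)/def2-SVP. The two bonds to H6 show an H6-C3 bond order of 0.42 at the transition state and an H6-C6 bond order of 0.47.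

B: And the carbon chain between C3 and C6?

A: The chain shows a C6-C9 bond order of 1.39 and a C5-C2 bond order of 1.52. Its other pair has a C9-C5 bond order of 1.40 and a C2-C3 bond order of 1.31.

B: What do the charges on the three atoms of the transfer look like?

A: The hydrogen has 0.13 e on H6 at the reactant end of the path and 0.14 e on H6 at the transition state. The atom it leaves has -0.23 e on C6 at the reactant end of the path and -0.18 e on C6 at the transition state. The atom it reaches has -0.15 e on C3 at the reactant end of the path and -0.21 e on C3 at the transition state.

B: How far has each bond to H6 come?

A: H6-C3 stands at 46% of its change in bond order, and H6-C6 stands at 51% of its change in bond order. The two forming and breaking bonds have made 48% of their change in bond order on average. At the transition state, H6-C6 and H6-C3 are about equally far along, with a synchronicity of 0.95 at the transition state.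

B: And along the whole path?

A: Along the path H6-C6 and H6-C3 change together. Along the path the bonds change in one stage.

B: So where does the transition state stand on the path?

A: The blind forecast that the transition state would be central holds: this is a central transition state.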